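Start with what sits on and next to the reacting atoms in this reaction: `[CH:7]#[N+:3][O-:2].CN(C)C(=O)[C:4]#[N:6]>>CN(C)C(=O)[c:4]1[o:2][n:3][cH:7][n:6]1`. As drawn, from left to right, this step is a 1,3-dipolar cycloaddition of a nitrile oxide to a nitrile.

What does each molecule carry? The nitrile oxide `[CH:7]#[N+:3][O-:2]` is a chain of three heavy atoms with one hydrogen, and that hydrogen stands on C7. C7 is triple-bonded to N3, N3 bears the formal positive charge, and O2, at the other end of the chain, bears the formal negative charge. In the nitrile `CN(C)C(=O)[C:4]#[N:6]`, C4 is triple-bonded to N6, and N6 is a terminal atom with no substituent. On C4 sits the dimethylamide group, attached through its carbonyl carbon, so a carbonyl stands right next to the reacting carbon. The two methyl groups sit on the amide nitrogen, two bonds away from C4.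

Which bonds have to change? Two bonds form: C7-N6 joins the hydrogen-bearing carbon to the nitrile nitrogen, and O2-C4 joins the oxygen to the nitrile carbon. The two ends of the chain thus add across the nitrile. At the saddle point, the reacting atoms form a ring of five atoms. And the triple bonds? C7-N3 and N6-C4 are triple bonds as drawn in the reactants, and each is a double bond in a Kekulé drawing of the product.

What is new in the product `CN(C)C(=O)[c:4]1[n:6][cH:7][n:3][o:2]1`? It holds a ring of five atoms, closed by the new bonds C7-N6 and O2-C4. C4 now bears O2, N6 and the dimethylamide group, C7 keeps its hydrogen between N3 and N6, and the formal charges are gone.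

Both barriers are electronic energies in the gas phase, counted from the separated molecules, on geometries from B3LYP-D3(BJ)/def2-SVP. This step's barrier is 10.3 kcal/mol at B3LYP-D3(BJ)/def2-SVP and 12.4 kcal/mol at B3LYP-D3(BJ)/def2-TZVP: it moves by +2.1 kcal/mol. For that change the class's median is +2.6 kcal/mol over 56 steps computed alike; eight of ten lie between +1.9 kcal/mol and +3.4 kcal/mol; this step lies inside that span. In eight of ten or more of these steps the class's median, added to the barrier at B3LYP-D3(BJ)/def2-SVP, gave the barrier at B3LYP-D3(BJ)/def2-TZVP to within 0.8 kcal/mol: on a next step of the class computed alike allow for that much. For this step the sum is 12.9 kcal/mol and the barrier at B3LYP-D3(BJ)/def2-TZVP 12.4 kcal/mol: 0.5 kcal/mol apart, within the allowance; taken as it is, the barrier at B3LYP-D3(BJ)/def2-SVP misses that at B3LYP-D3(BJ)/def2-TZVP by 2.1 kcal/mol; this step is one of the 56 steps counted.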